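The bonds to break in `CN(C)C(=O)[C@@H:5]1[CH2:8][CH2:2][C:4]1=O>>CN(C)C(=O)[CH:5]=[CH2:8].O=[C:4]=[CH2:2]` are C2-C8 and C5-C4, and the bonds that rise to double bonds are C8-C5 and C2-C4. The step drawn here, read from left to right, is a [2+2] cycloreversion of a cyclobutanone to a ketene and an alkene. The reactant, `CN(C)C(=O)[C@@H:5]1[CH2:8][CH2:2][C:4]1=O`, is a four-membered ring of carbon atoms in the sequence C5, C8, C2, C4, closed by the bond from C4 to C5. C4 is the ring's ketone carbon and carries a doubly bonded oxygen. C5 bears one hydrogen and the carbonyl carbon of a dimethylamide group, and it is the single stereocentre of the reactant. C8 and C2 are methylene carbons, each with two hydrogens. The product side holds two separate molecules. The alkene `CN(C)C(=O)[CH:5]=[CH2:8]` carries the dimethylamide group on C5, has C8 as its methylene end, and has no stereocentre. The ketene `O=[C:4]=[CH2:2]` consists of C2 as its methylene end and C4, which is doubly bonded to both C2 and oxygen. Each new double bond joins two atoms that were neighbours in the ring, and each product takes one pair of those neighbours. All energies are electronic energies in the gas phase; the two levels differ in how the energy is computed, not in the structures: the geometries are those of B3LYP-D3(BJ)/def2-SVP; by reaction energy is meant the difference between the separate, relaxed molecules of the two sides. This step's reaction energy reads 27.2 kcal/mol at M06-2X/def2-TZVP and 29.2 kcal/mol at ωB97M-V/def2-TZVP: a shift of +2.0 kcal/mol. Within the class, over 53 counted steps, the shift has a median of +2.3 kcal/mol, eight of ten from +2.0 kcal/mol to +2.7 kcal/mol; among those counted, this step lies at the lower end of that span. With a further step of this class in hand, the class's rule gives that step's reaction energy at ωB97M-V/def2-TZVP as the one at M06-2X/def2-TZVP plus 2.3 kcal/mol, allowing 0.4 kcal/mol, as far as that span reaches from the median; the margin is on the shift between the two levels alone, not on how accurate either level is. On this step: 27.2 kcal/mol plus 2.3 kcal/mol gives 29.5 kcal/mol, where ωB97M-V/def2-TZVP gives 29.2 kcal/mol, a gap of 0.3 kcal/mol, inside the margin.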